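`CC(=O)[CH:2]=[N+:1]=[N-:4].C1CC1[C:5]#[CH:6]`

Notes for later: one diazo ketone, five terminal alkynes. The diazo molecule is `CC(=O)[CH:2]=[N+:1]=[N-:4]`. C2 carries an acetyl group and a hydrogen, and the nitrogen chain runs from C2 through N1 out to the terminal N4. On the alkyne side, C6 is the end that bears hydrogen and C5 is the end that bears the group that varies. Drawn out for the cyclopropyl member, the step is `CC(=O)[CH:2]=[N+:1]=[N-:4].C1CC1[C:5]#[CH:6]>>CC(=O)[C@@H:2]1[N:1]=[N:4][C:5](C2CC2)=[CH:6]1`.

Two bonds form in every member: C2-C6 and N4-C5. The reacting atoms make a ring of five atoms at the transition state, and the product keeps that ring. C5-C6 goes from a triple to a double bond, C2-N1 drops to a single bond, and C2 ends up as a ring carbon still holding its acetyl group and its hydrogen. Everything on the diazo side stays the same across the five. The only change sits directly on C5, an atom that takes one of the new bonds.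

Sorting by the atom bound to C5 gives two sets. Ethoxy, `[CH:6]#[C:5]OCC`, and methoxy, `[CH:6]#[C:5]OC`, put an oxygen straight onto C5. Cyclopropyl, `[CH:6]#[C:5]C1CC1`, isopropyl, `[CH:6]#[C:5]C(C)C`, and methoxymethyl, `[CH:6]#[C:5]COC`, put a carbon there. In methoxymethyl the oxygen stands one carbon away from C5, with a methylene between them. In cyclopropyl and isopropyl the carbon on C5 holds one hydrogen and two other carbons. Those two carbons are joined to each other in a three-membered ring in cyclopropyl, and they are separate methyl groups in isopropyl.

What would a forecast from the drawings alone say? The forecaster reasoned that the ranking would be set by how well the group on C5 could lift the donor orbital of the alkyne and carry partial positive character at C5. The alkoxy groups should be the strongest donors here, with the oxygen lone pair conjugating straight into the triple bond. Ethoxy was expected to edge ahead of methoxy as the slightly better donor. Cyclopropyl should come next on account of its bent bonds, though with less help than an oxygen lone pair would give. Isopropyl would come after that as a plain alkyl donor without real conjugation. The forecaster expected that methoxymethyl would give the highest barrier, because its oxygen could only withdraw inductively from one carbon away.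

Energies from here on: the setting, unless another is named: electronic energy, ωB97M-V/def2-TZVP//B3LYP-D3(BJ)/def2-SVP, the gas phase, with a barrier measured from the separated molecules.

Now the barriers. The blind forecast that the barriers would rise in the order the ethoxy member, the methoxy member, the cyclopropyl member, the isopropyl member and the methoxymethyl member does not hold: in rising order of the barrier in electronic energy above the separated molecules at ωB97M-V/def2-TZVP//B3LYP-D3(BJ)/def2-SVP in the gas phase: the methoxymethyl member, 16.6 kcal/mol; the methoxy member, 17.8 kcal/mol, and the ethoxy member, 18.0 kcal/mol, and the isopropyl member, 18.0 kcal/mol, and the cyclopropyl member, 18.2 kcal/mol, about the same. The five span a range of 1.6 kcal/mol between the lowest and the highest value of the barrier in electronic energy above the separated molecules at ωB97M-V/def2-TZVP//B3LYP-D3(BJ)/def2-SVP in the gas phase in the series.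

Next question: what does the reaction energy look like, member by member? Starting with the oxygen on C5, the calculation puts methoxy at a reaction energy of -59.6 kcal/mol in electronic energy between the separate, relaxed molecules of the two sides at ωB97M-V/def2-TZVP//B3LYP-D3(BJ)/def2-SVP in the gas phase for the methoxy member. Its partner in that set comes with a reaction energy of -59.4 kcal/mol in electronic energy between the separate, relaxed molecules of the two sides at ωB97M-V/def2-TZVP//B3LYP-D3(BJ)/def2-SVP in the gas phase for the ethoxy member. Over in the carbon-bound set, the first entry is a reaction energy of -50.2 kcal/mol in electronic energy between the separate, relaxed molecules of the two sides at ωB97M-V/def2-TZVP//B3LYP-D3(BJ)/def2-SVP in the gas phase for the methoxymethyl member. Beside it goes a reaction energy of -50.1 kcal/mol in electronic energy between the separate, relaxed molecules of the two sides at ωB97M-V/def2-TZVP//B3LYP-D3(BJ)/def2-SVP in the gas phase for the isopropyl member. The last of the set has a reaction energy of -49.1 kcal/mol in electronic energy between the separate, relaxed molecules of the two sides at ωB97M-V/def2-TZVP//B3LYP-D3(BJ)/def2-SVP in the gas phase for the cyclopropyl member.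

Bond orders next, and one convention to keep in mind: by bond order is meant the Wiberg bond order in the IAO basis, at B3LYP-D3(BJ)/def2-SVP. Where on the path does the saddle point sit? The transition state is early in all five members. How far have the new bonds come there? Bond by bond, C2-C6 has made 32% of its change in bond order at the transition state of the methoxymethyl member, while N4-C5 has made 24% of its change in bond order. From the oxygen-bound set, a pair to put beside those: C2-C6 has made 28% of its change in bond order at the transition state of the methoxy member, while N4-C5 has made 24% of its change in bond order.

Now per member, carbon-bound set: on average the two forming bonds stand at 28% of their change in bond order at the transition state of the cyclopropyl member; on average the two forming bonds stand at 28% of their change in bond order at the transition state of the isopropyl member; on average the two forming bonds stand at 28% of their change in bond order at the transition state of the methoxymethyl member. For the oxygen-bound set, on average the two forming bonds stand at 26% of their change in bond order at the transition state of the ethoxy member, and on average the two forming bonds stand at 26% of their change in bond order at the transition state of the methoxy member.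

One quantity left: how evenly do the two new bonds change? The carbon-bound set gives a synchronicity of 0.88 at the transition state of the cyclopropyl member, a synchronicity of 0.90 at the transition state of the isopropyl member and a synchronicity of 0.86 at the transition state of the methoxymethyl member. The oxygen-bound set gives a synchronicity of 0.92 at the transition state of the ethoxy member and a synchronicity of 0.93 at the transition state of the methoxy member.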